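The forecaster reasoned that this ether should rearrange by a six-electron shift, with every bond change falling in one transition state. What does the drawing itself say? In `C/[CH:4]=[CH:6]\[CH2:7][O:5]/[CH:2]=[CH:3]/c1ccc(O)cc1`, O5 is bonded to C2 and C7, C2 is double-bonded to C3, and C4 is double-bonded to C6. The para-hydroxyphenyl group stands on C3 and a methyl group on C4. The product is `[CH2:7]=[CH:6][C@@H:4](C)[C@@H:3]([CH:2]=[O:5])c1ccc(O)cc1`, an aldehyde with a terminal vinyl group. C3-C4 forms and O5-C7 breaks. In the same step C2-O5 and C7-C6 rise to double bonds, and C3-C2 and C6-C4 drop to single bonds. The transition state is a boat, with a ring of six reacting atoms.

What would those groups do to the barrier? The forecaster reasoned that the aryl group on C3 should lower the barrier somewhat. It thought that the methyl group on C4 would slightly counter that gain. The forecaster expected the boat to suffer eclipsing of the two allylic fragments, and it judged that this would add to the barrier. The forecaster pictured a slightly dissociative transition state. It expected the breaking bond to be stretched and the forming bond to be still long. The aryl group and the eclipsing should loosen the forming bond further. The forecaster concluded that the transition state would be central because bond breaking and forming should be roughly balanced.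

What has to be known to test this? Three things: the height, the two distances, and the balance between the bonds. Height comes first, and it needs a convention: barriers are counted from the reactant at its lowest located minimum; unless something else is named they are given in free energy (low modes after Grimme, 1 atm), in the gas phase, at ωB97M-V/def2-TZVP//B3LYP-D3(BJ)/def2-SVP. For this boat path the calculation gives a 34.8 kcal/mol barrier in free energy (low modes after Grimme, 1 atm) above the reactant at its lowest located minimum at ωB97M-V/def2-TZVP//B3LYP-D3(BJ)/def2-SVP in the gas phase. The blind forecast of 33.5 kcal/mol for the barrier in free energy (low modes after Grimme, 1 atm) above the reactant at its lowest located minimum at ωB97M-V/def2-TZVP//B3LYP-D3(BJ)/def2-SVP in the gas phase lies 1.3 kcal/mol under the calculated value and counts as a hit. Does the step release energy overall? It comes with a reaction energy of -16.0 kcal/mol in free energy (low modes after Grimme, 1 atm) between the separate, relaxed molecules of the two sides at ωB97M-V/def2-TZVP//B3LYP-D3(BJ)/def2-SVP in the gas phase.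

Distances next. How stretched is the bond that breaks? The path opens with O5-C7 measuring 1.42 Å at the reactant end of the path, and the optimised structure has O5-C7 measuring 2.05 Å at the transition state. The forecast of 1.95 Å for O5-C7 is 0.10 Å shorter than the calculated value and counts as a hit. And the bond that forms? The path ends with C3-C4 measuring 1.56 Å at the product end of the path, and the saddle point has C3-C4 measuring 2.55 Å at the transition state. The forecast of 2.30 Å for C3-C4 is 0.25 Å shorter than the calculated value.

What else must be known to place the saddle point along the path? Bond orders and charges: the charges are IAO charges and the bond orders are of Wiberg's kind, in the IAO basis, at B3LYP-D3(BJ)/def2-SVP. The breaking and forming bonds carry a bond order of 0.34 for O5-C7 at the transition state and a bond order of 0.22 for C3-C4. Around C2 the same structure shows a bond order of 1.46 for C2-O5 and a bond order of 1.43 for C3-C2. Around C6 it shows a bond order of 1.43 for C7-C6 and a bond order of 1.51 for C6-C4.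

What happens to the charges on the two atoms of the breaking bond? The path opens with O5 with a charge of -0.32 e at the reactant end of the path and C7 with a charge of -0.04 e. The saddle point has O5 with a charge of -0.43 e at the transition state and C7 with a charge of -0.15 e.

How much of each bond's whole change does that represent? O5-C7 has made 64% of its change in bond order, while C3-C4 has made 23% of its change in bond order. The two forming and breaking bonds have made 43% of their change in bond order on average. O5-C7 is further along than C3-C4 at the transition state. Bond breaking and forming are thus less balanced than the forecaster expected. The path runs in one stage. As for where the saddle point stands, the blind forecast that the transition state would be central holds: the saddle point is central.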